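Notes to self, opening look at the drawn step: `C1CCC([C:4](=[O:2])[SiH3:7])C1>>C1CCC([C:4][O:2][SiH3:7])C1`.

The forecaster thought of the right-hand side as a carbene at C4, with a lone pair and an empty orbital on that carbon, and of a carbene as a high-energy species.

The step drawn here, read from left to right, is a 1,2-shift of silicon from carbon to oxygen in an acylsilane.

Reading the drawing carefully, for later. On the left, C4 carries the ring, the double bond to O2 and the silyl group through Si7. On the right, Si7 is bonded to O2, and C4 is bonded to the ring and to O2 alone. Si7-O2 forms, Si7-C4 breaks, and C4-O2 drops to a single bond. The cyclopentyl group and the three hydrogens on silicon are drawn the same on both sides.

Now the forecaster's line of thought, kept short. The forecaster reasoned that a strong silicon-oxygen bond in place of a weaker silicon-carbon bond would help. It reasoned that donation from the oxygen lone pair into the empty orbital at C4 would help as well. The forecaster judged that the loss of the carbonyl pi bond would cost more. The product should therefore lie well above the reactant. The transition state should then look like the product more than the reactant, and the forecaster concluded that it would be late.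

The forecaster pictured a three-membered arrangement with silicon bridging C4 and O2. The breaking silicon-carbon bond was expected to be clearly stretched beyond its normal length. The forming silicon-oxygen bond was expected to be fairly short already, which would go with a late position. The forecaster reasoned that the cyclopentyl group would leave the character of the migration alone and that the hydrogens on silicon would give no extra push. The forecaster judged the barrier to be accessible for a thermal shift with an unactivated alkyl group.

Now the calculation, starting at the saddle point. The optimised structure has a single imaginary frequency of 139i cm-1. Of the stretching of the two forming and breaking bonds in the imaginary mode, Si7-C4 makes up 77%. Of the stretching of the two forming and breaking bonds in the imaginary mode, Si7-O2 makes up 23%.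

What about the distances? On the product side the new bond stands at an Si7-O2 distance of 1.73 Å at the product end of the path, and the saddle point has an Si7-O2 distance of 1.81 Å at the transition state. The forecast of 1.88 Å for Si7-O2 is 0.07 Å longer than the calculated value and counts as a hit.

The carbon side starts from an Si7-C4 distance of 1.95 Å at the reactant end of the path, and the saddle point has an Si7-C4 distance of 2.07 Å at the transition state. As for the bond that breaks, the forecast of 2.25 Å for Si7-C4 is 0.18 Å longer than the calculated value.

A note on terms before going on to the electrons. By bond order is meant the Wiberg bond order in the IAO basis, by charge the IAO charge, at B3LYP-D3(BJ)/def2-SVP.

The saddle point shows an Si7-O2 bond order of 0.47 at the transition state and an Si7-C4 bond order of 0.46. The carbon-oxygen bond there has a C4-O2 bond order of 1.56. How far has each bond come? Si7-O2 has made 65% of its change in bond order. Si7-C4 has made 53% of its change in bond order. The two forming and breaking bonds have made 59% of their change in bond order on average, with a synchronicity of 0.89 at the transition state. Turning to the look of the transition state, the blind forecast that the transition state would be late does not hold: this is a central transition state. Along the path the bonds change in one stage.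

Charges next, each atom beside itself at the start of the path. Si7 carries a charge of 0.52 e on Si7 at the reactant end of the path and then a charge of 0.81 e on Si7 at the transition state. O2 has a charge of -0.37 e on O2 at the reactant end of the path and then a charge of -0.46 e on O2 at the transition state. C4 has a charge of 0.16 e on C4 at the reactant end of the path and then a charge of 0.06 e on C4 at the transition state.

That leaves the energies. The level is ωB97M-V/def2-TZVP//B3LYP-D3(BJ)/def2-SVP in the gas phase and the energies are given in electronic energy, unless something else is named; a barrier is counted from the reactant at its lowest located minimum.

The step as drawn comes with a reaction energy of 27.7 kcal/mol in electronic energy between the separate, relaxed molecules of the two sides at ωB97M-V/def2-TZVP//B3LYP-D3(BJ)/def2-SVP in the gas phase.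

And how high is the climb to the saddle point? The calculation has a barrier in electronic energy above the reactant at its lowest located minimum at ωB97M-V/def2-TZVP//B3LYP-D3(BJ)/def2-SVP in the gas phase that comes to 29.9 kcal/mol. The blind forecast of 31.0 kcal/mol for the barrier in electronic energy above the reactant at its lowest located minimum at ωB97M-V/def2-TZVP//B3LYP-D3(BJ)/def2-SVP in the gas phase lies 1.1 kcal/mol over the calculated value and counts as a hit.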